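`C[CH:4]=[N+:5]=[N-:1].C1COC([C:7]#[CH:3])O1`

Two bonds have to be made here, C4-C3 and N1-C7, and you can find both in the reaction as drawn: `C[CH:4]=[N+:5]=[N-:1].C1COC([C:7]#[CH:3])O1>>C[C@H:4]1[N:5]=[N:1][C:7](C2OCCO2)=[CH:3]1`. Take the left side atom by atom. In `C[CH:4]=[N+:5]=[N-:1]`, C4 carries a methyl group and one hydrogen and is doubly bonded to N5, which holds the formal positive charge, while the terminal atom N1 holds the formal negative charge. In `[CH:3]#[C:7]C1OCCO1`, C3 is the alkyne carbon with a hydrogen on it, and C7 is the alkyne carbon that carries a five-membered ring with two oxygen atoms. Now read the right side, `C[C@@H:4]1[CH:3]=[C:7](C2OCCO2)[N:1]=[N:5]1`. You will find C4, N5, N1, C7 and C3 joined in a ring of five atoms. C4-N5 drops to a single bond. C3-C7, drawn triple on the left, is drawn double on the right. On the right side, N5 and N1 carry no formal charge. C4 now has four different neighbours: its hydrogen, its methyl group, N5 and C3. C7 is bonded to N1 and C3 and still carries its ring with the two oxygen atoms, and that ring is drawn alike on both sides.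

The step drawn here, read from left to right, is a 1,3-dipolar cycloaddition of a diazo compound to an alkyne.

You need two conventions for the walk along the path. Energies are given in electronic energy at B3LYP-D3(BJ)/def2-SVP in the gas phase and a barrier is counted from the complex of the two partners, unless something else is named. By bond order is meant the Wiberg bond order in the IAO basis.

Look at the atom pairs of the two new bonds, C4-C3 and N1-C7. At 24% of the stretch of the path in which the bonds change, the electronic energy at B3LYP-D3(BJ)/def2-SVP in the gas phase is 15.0 kcal/mol above the complex of the two partners, with C4-C3 at 2.33 Å (bond order 0.22), N1-C7 at 2.43 Å (0.16).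

Where does the transition state lie? The transition state is reached at 30% of the stretch of the path in which the bonds change.

Is that early or late? Early or late is judged here by the bond orders: on average the two forming bonds have come 25% of their way at the transition state (early under 40%, late over 60%), which makes it early; the place on the way, in per cent of the stretch, is a second measure.

How high is the climb to that point? The calculation gives a barrier of 15.5 kcal/mol in electronic energy above the complex of the two partners at B3LYP-D3(BJ)/def2-SVP in the gas phase. Right beside it stands a barrier of 16.5 kcal/mol in electronic energy above the complex of the two partners at ωB97M-V/def2-TZVP//B3LYP-D3(BJ)/def2-SVP in the gas phase.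

The path runs in one stage.

Now look once more at C4-C3 and N1-C7. At 96% of the stretch of the path in which the bonds change, the electronic energy at B3LYP-D3(BJ)/def2-SVP in the gas phase is 38.6 kcal/mol below the complex of the two partners, with C4-C3 at 1.54 Å (bond order 0.99), N1-C7 at 1.60 Å (0.95).

The path goes on beyond the point at 96% of that stretch: the energy there is still 14.2 kcal/mol above the minimum at the product end of the path. The calculation gives a reaction energy that comes to -52.8 kcal/mol in electronic energy between the minima at the two ends of the path at B3LYP-D3(BJ)/def2-SVP in the gas phase.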